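We put the structure on the board: `O=C(COc1ccccc1Cl)N/N=C/c1ccc([O:12][C@@H:9]2[O:10][C@H:3]([CH2:4][OH:2])[C@@H:6]([OH:7])[C@H:8]([OH:5])[C@H:11]2[CH3:1])cc1`. We start at the far left with the chlorine on its benzene ring, step through the ring's ether oxygen and a methylene to the carbonyl, and pass along the hydrazone chain, nitrogen to nitrogen to the imine carbon. That carbon leads us into a second benzene ring, and across that ring we reach O12, which carries us by the bond O12-C9 into the saturated ring at the end of the molecule. What happens here is a tetrahydropyran ring passing out of its chair. We trace the moving part around the board: C11-C9-O10-C3-C6-C8, with C8-C11 closing the loop. A neural network potential named OrbMol v2 produced both energies and geometries. We hang the groups on the ring in turn: C9 holds the aryl ether oxygen O12, C11 a methyl group, C8 the hydroxyl O5, C6 the hydroxyl O7, and C3 a hydroxymethyl arm through C3-C4, whose hydroxyl hydrogen we label H2. Both C3 and C9 flank O10, and we keep our eyes on that arm and on O12.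

The drawing fixes the handedness at every ring carbon and leaves the ring's shape open. Which chair do we begin in? Where does the ring go from there? Does H2 come toward O12 along the way? What does the step cost?

The chair is the one in which C1 on C11 is equatorial, O12 on C9 is equatorial, C4 on C3 is equatorial, O7 on C6 is equatorial and O5 on C8 is equatorial. The ring begins as a chair and finishes as a boat-like form. At the saddle point the total pucker of the ring comes to 0.54 Å; it is 0.58 Å in the chair and 0.69 Å in the boat-like form. In the chair the distance H2···O12 is 4.3 Å, at the saddle point 2.8 Å, in the boat-like form 2.0 Å. The potential was fitted to ωB97M-V with def2-TZVPD. We now turn to the energy column on the board. Numbers mean gas-phase electronic energy, counted from the starting form, unless noted. The ring makes a climb of 5.8 kcal/mol in electronic energy to the saddle point, and we pair that with a free energy barrier of 5.9 kcal/mol at 298 K (Grimme's treatment of low modes). The path was followed from a single initial conformer. The end lies 3.4 kcal/mol above the start in electronic energy. In free energy at 298 K, the end minus the start is 3.9 kcal/mol. We also write down a return barrier of 2.4 kcal/mol in electronic energy. The step ends short of the opposite chair, which was not calculated.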